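The question: trace the reaction `COC(=O)C[N:2]=[N+:7]=[N-:8].C/[CH:6]=[CH:4]/[N+](=O)[O-]>>COC(=O)C[N:2]1[N:7]=[N:8][C@@H:6](C)[C@@H:4]1[N+](=O)[O-]` from the reactant end of its path toward the product end, locate the transition state, and give the barrier and the reaction energy.

At the reactant end, no bond joins the two molecules. The azide `COC(=O)C[N:2]=[N+:7]=[N-:8]` holds a chain of three nitrogen atoms, N2, N7 and N8. N2 carries the methylene group of the methyl ester side chain, N7 bears the formal positive charge and N8 the formal negative charge. The alkene `C/[CH:6]=[CH:4]/[N+](=O)[O-]` has its double bond between C4 and C6: C4 carries the nitro group and C6 the methyl group, and the two groups stand trans across C4-C6 as drawn.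

Comparing the two sides of the arrow gives the bonds that must change. Two bonds form: N2-C4 and N8-C6. Each joins an end of the nitrogen chain to one carbon of the alkene, N2 to the carbon with the nitro group and N8 to the carbon with the methyl group. The chain and the two carbons thereby close a five-membered ring, which runs N2, N7, N8, C6, C4. In the drawing, C4-C6 drops to a single bond and N2-N7 drops to a single bond. The product `COC(=O)C[N:2]1[N:7]=[N:8][C@@H:6](C)[C@@H:4]1[N+](=O)[O-]` has this ring, with the ester side chain on N2, the nitro group on C4 and the methyl group on C6.

As drawn, from left to right, this step is a 1,3-dipolar cycloaddition of an azide to an alkene.

What remains open is how the energy and the bonds run along the path. For the bonds, by bond order is meant the Wiberg bond order in the IAO basis, by charge the IAO charge. The setting, unless another is named: electronic energy, B3LYP-D3(BJ)/def2-SVP, the gas phase, with a barrier measured from the complex of the two partners.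

The atoms to watch are N2 with C4 and N8 with C6: once 25% of the stretch of the path in which the bonds change lies behind, the electronic energy at B3LYP-D3(BJ)/def2-SVP in the gas phase has come to 17.7 kcal/mol above the complex of the two partners; N2-C4 measures 2.34 Å (bond order 0.13), N8-C6 measures 2.28 Å (0.18).

Where does the transition state lie? The transition state comes at 48% of the stretch of the path in which the bonds change.

How far have the bond changes come there? Judged by how far the bond changes have come at the transition state, 39% on average (under 40% early, over 60% late), the transition state is early; the per cent of the stretch says where it lies on the way, which is another measure.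

How high is the barrier? The calculation gives a 22.8 kcal/mol barrier at B3LYP-D3(BJ)/def2-SVP in the gas phase, in electronic energy, above the complex of the two partners, and beside it stands a 26.0 kcal/mol barrier at ωB97M-V/def2-TZVP//B3LYP-D3(BJ)/def2-SVP in the gas phase, in electronic energy, above the complex of the two partners.

The path runs in one stage.

Back to N2-C4 and N8-C6: once 98% of the stretch of the path in which the bonds change lies behind, the electronic energy at B3LYP-D3(BJ)/def2-SVP in the gas phase has come to 7.7 kcal/mol below the complex of the two partners; N2-C4 measures 1.54 Å (bond order 0.93), N8-C6 measures 1.52 Å (0.95).

The point at 98% of that stretch is not the path's end: its energy stands 10.1 kcal/mol above the minimum at the product end of the path. The step has a -17.8 kcal/mol reaction energy at B3LYP-D3(BJ)/def2-SVP in the gas phase, in electronic energy, between the minima at the two ends of the path.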